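Look at the drawing with me, class: `C(#CCCN1C[C@@H](CCC1)[C:7]([O-:5])=O)c1cccc(/N=N/c2ccccc2)c1.[CH3:9][Cl:4]>>c1c(/N=N/c2cccc(C#CCCN3C[C@H]([C:7](=O)[O:5][CH3:9])CCC3)c2)cccc1.[Cl-:4]`. What sits on the reacting atoms? In the substrate, O5 bears the negative charge, and its neighbour C7 also carries a doubly bonded oxygen and a ring carbon. In the chloromethane, C9 bears three hydrogens and Cl4. The ring of the substrate has six atoms, one of them nitrogen, and that nitrogen carries a chain with a carbon-carbon triple bond and an azo-substituted aromatic ring. Which bonds change? O5-C9 forms and C9-Cl4 breaks.

The step is an SN2 attack on an alkyl halide by a carboxylate.

How high is the barrier of this step? Which kind of energy belongs to that number, and from which zero do you count it? One convention comes first: gas-phase electronic energy is meant, counted from the separated molecules, where nothing else is named. The coordinates and energies were taken from OrbMol v2, a neural network potential.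

What, then, is the height? The step has a barrier of 8.9 kcal/mol above the separated molecules, in electronic energy. A single initial conformer underlies the barrier.

Now change the kind of energy. Treating low modes after Grimme means giving each vibration an entropy between that of a harmonic oscillator and that of a free rotor, with softer vibrations closer to the rotor, while zero-point energy and enthalpy stay harmonic. What do you get for the same saddle point? It stands at a barrier of 21.2 kcal/mol above the isolated molecules, in free energy (298 K, 1 atm, low modes after Grimme). Seen as a shift, on the scale of free energy, the barrier from the separated molecules is 12.3 kcal/mol above its value in electronic energy.

And the zero? You have used the separate molecules so far, yet the two partners also have a joint minimum of their own. Take that one, and the step has a barrier of 17.5 kcal/mol above the complex of both partners, in electronic energy. Counting from the partners' complex instead of the separated molecules puts 8.6 kcal/mol on the electronic barrier. Now return to the other kind of energy: the same saddle point has a barrier of 19.8 kcal/mol above the complex of both partners, in free energy. The potential was built to copy ωB97M-V/def2-TZVPD.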